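Look first at the reaction as drawn: `Cl[C:6]([CH:3]=[CH2:4])=[CH2:8].O=[N+]([O-])/[CH:9]=[CH:5]/C(F)(F)F>>O=[N+]([O-])[C@H:9]1[CH2:8][C:6](Cl)=[CH:3][CH2:4][C@@H:5]1C(F)(F)F`. What sits on or next to the reacting atoms? In one molecule, C6 carries a chlorine and is bonded to the methylene end C8 and to C3, and C3 is double-bonded to the methylene end C4. In the other molecule, a nitro group sits on C9 and a trifluoromethyl group sits on C5, and these two carbons share the double bond.

As drawn, from left to right, this step is a Diels-Alder reaction.

What has to change? C4-C5 and C8-C9 form. C3-C6 rises to a double bond, while C4-C3, C6-C8 and C5-C9 each drop to a single bond. The ring that closes has six members.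

What would you expect from these structures alone? The forecaster reasoned that the nitro group and the trifluoromethyl group would both pull electron density from the alkene. It thought the chlorine would neither help nor hurt much. The barrier should then be on the low side. The forecaster judged that trading two pi bonds for two sigma bonds and a new ring would make the step strongly exothermic. The neighbouring nitro and trifluoromethyl groups should reduce that gain slightly.

So how high is the climb? One convention comes first: energies are given in electronic energy at ωB97M-V/def2-TZVP//B3LYP-D3(BJ)/def2-SVP in the gas phase and a barrier is counted from the separated molecules, unless something else is named. The calculation gives a barrier that comes to 13.2 kcal/mol above the separated molecules, in electronic energy at ωB97M-V/def2-TZVP//B3LYP-D3(BJ)/def2-SVP in the gas phase. The blind forecast of 18.0 kcal/mol for the barrier in electronic energy above the separated molecules at ωB97M-V/def2-TZVP//B3LYP-D3(BJ)/def2-SVP in the gas phase was 4.8 kcal/mol too high.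

Now walk up the ladder of energies, with the same saddle point on every rung. The next rung is a barrier that comes to 14.8 kcal/mol above the separated molecules, in electronic energy with zero-point energy at ωB97M-V/def2-TZVP//B3LYP-D3(BJ)/def2-SVP in the gas phase. After it you meet a barrier that comes to 14.1 kcal/mol above the separated molecules, in enthalpy at ωB97M-V/def2-TZVP//B3LYP-D3(BJ)/def2-SVP in the gas phase. Then comes a barrier that comes to 28.9 kcal/mol above the separated molecules, in free energy (harmonic, 1 atm) at ωB97M-V/def2-TZVP//B3LYP-D3(BJ)/def2-SVP in the gas phase. Treat the low modes differently and you read a barrier that comes to 29.4 kcal/mol above the separated molecules, in free energy (low modes after Grimme, 1 atm) at ωB97M-V/def2-TZVP//B3LYP-D3(BJ)/def2-SVP in the gas phase.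

What is a standard state? For dissolved species, it is the fixed reference concentration at which each species is counted in a free energy. Change that state and you find a barrier that comes to 27.0 kcal/mol above the separated molecules, in free energy (harmonic, 1 M) at ωB97M-V/def2-TZVP//B3LYP-D3(BJ)/def2-SVP in the gas phase. Its partner on the same state is a barrier that comes to 27.5 kcal/mol above the separated molecules, in free energy (low modes after Grimme, 1 M) at ωB97M-V/def2-TZVP//B3LYP-D3(BJ)/def2-SVP in the gas phase.

Next, keep the geometries and change the level: the barrier in electronic energy above the separated molecules in the gas phase, always with the saddle point and the minima on both sides as optimised at B3LYP-D3(BJ)/def2-SVP, comes to 5.7 kcal/mol at B3LYP-D3(BJ)/def2-SVP, 16.4 kcal/mol at B3LYP/6-31G(d), 15.3 kcal/mol at ωB97X-D/def2-TZVP and 13.2 kcal/mol at ωB97M-V/def2-TZVP. How far do these values sit from the geometry's own level? With B3LYP-D3(BJ)/def2-SVP as the reference, B3LYP/6-31G(d)//B3LYP-D3(BJ)/def2-SVP gives a barrier, counted from the separated molecules, that is 10.7 kcal/mol higher, in electronic energy in the gas phase. In the same comparison, with B3LYP-D3(BJ)/def2-SVP as the reference, ωB97X-D/def2-TZVP//B3LYP-D3(BJ)/def2-SVP gives a barrier, counted from the separated molecules, that is 9.6 kcal/mol higher, in electronic energy in the gas phase.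

Last comes the surrounding medium. Going from the gas phase to a conductor-like polarizable continuum model of acetonitrile at B3LYP-D3(BJ)/def2-SVP, in electronic energy, moves the barrier, counted from the separated molecules, by 0.3 kcal/mol: the two values count as about the same. With the other model, going from the gas phase to the SMD (solvation model based on density) continuum model of acetonitrile at B3LYP-D3(BJ)/def2-SVP, in electronic energy, lowers the barrier, counted from the separated molecules, by 1.1 kcal/mol. Going from the gas phase to a conductor-like polarizable continuum model of toluene at B3LYP-D3(BJ)/def2-SVP, in electronic energy, moves the barrier, counted from the separated molecules, by 0.1 kcal/mol: the two values count as about the same. The second model gives this: going from the gas phase to the SMD (solvation model based on density) continuum model of toluene at B3LYP-D3(BJ)/def2-SVP, in electronic energy, moves the barrier, counted from the separated molecules, by 0.1 kcal/mol: the two values count as about the same.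

Where does the step lead? The path ends with a -52.4 kcal/mol reaction energy between the minima at the two ends of the path, in electronic energy at ωB97M-V/def2-TZVP//B3LYP-D3(BJ)/def2-SVP in the gas phase. The geometry's own level shows a -50.9 kcal/mol reaction energy between the minima at the two ends of the path, in electronic energy at B3LYP-D3(BJ)/def2-SVP in the gas phase. The step also has a -54.9 kcal/mol reaction energy between the separate, relaxed molecules of the two sides, in electronic energy at ωB97M-V/def2-TZVP//B3LYP-D3(BJ)/def2-SVP in the gas phase. The blind forecast of -35.0 kcal/mol for the reaction energy in electronic energy between the separate, relaxed molecules of the two sides at ωB97M-V/def2-TZVP//B3LYP-D3(BJ)/def2-SVP in the gas phase was 19.9 kcal/mol too high.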